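Three groups stand at the reacting atoms of `C/[N:3]=[C:2](\C)[NH:4][C:6](=O)O>>[H]/[N:4]=[C:2](\C)[N:3](C)[C:6](=O)O`: a methyl group on the nitrogen N3, a second methyl group on the carbon C2, and on the nitrogen N4, beside its hydrogen, a carboxyl group whose carbon is C6, bearing a doubly bonded oxygen and a hydroxyl group. A carbon-nitrogen bond forms, a carbon-nitrogen bond breaks, a carbon-nitrogen single bond becomes a double bond and a carbon-nitrogen double bond becomes a single bond: this pattern the step shares with the other members of its class, steps that start from one molecule, all from two public data sets, all recomputed alike. In the steps of one class the same bonds change and the same ones share an atom; the members have at most 9 non-hydrogen atoms.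

The reactant is one open-chain molecule in which C2 stands between the two nitrogens, double-bonded to N3 and single-bonded to N4. Neither drawn molecule holds a ring or a formal charge. The step carries the carboxyl group from N4 to N3. The new bond C6-N3 forms and N4-C6 breaks. In the same step N4-C2 rises to a double bond and C2-N3 drops to a single bond. At the saddle point the reacting atoms C2, N3, N4 and C6 form a ring of four atoms. What is new in the product `[H]/[N:4]=[C:2](\C)[N:3](C)[C:6](=O)O` is a nitrogen N3 bearing the carboxyl group beside its methyl group, and a nitrogen N4 whose one substituent beyond C2 is its hydrogen.

Counted from the minimum at the reactant end of the path: electronic energies, gas phase, geometries from B3LYP-D3(BJ)/def2-SVP throughout. At M06-2X/def2-TZVP this step's barrier is 35.3 kcal/mol, at ωB97M-V/def2-TZVP 33.8 kcal/mol: a move by -1.5 kcal/mol. Of its class 83 steps are computed alike: for them that move has a median of -1.7 kcal/mol, and eight of ten lie between -2.7 kcal/mol and -1.2 kcal/mol: this step lies inside that span. The barrier at M06-2X/def2-TZVP with the class's median added came within 1.0 kcal/mol of the barrier at ωB97M-V/def2-TZVP in eight of ten or more of these steps: allow for as much on a next step of the class. With nothing added this step's barriers at M06-2X/def2-TZVP and at ωB97M-V/def2-TZVP lie 1.5 kcal/mol apart; once the median is added the distance is 0.2 kcal/mol (the sum: 33.6 kcal/mol): within the allowance. This step is one of the 83 steps counted.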